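`C[C:3]1=[C:7](Oc2ccccc2)[C:5](=O)[C:2](=[O:9])[N:4]1C`

The reactant is a five-membered ring of four carbons and one nitrogen. N4 carries a methyl group and is bonded to the ring atoms C2 and C3. C3 carries a methyl group of its own and stands in a ring double bond to C7. C7 carries a phenoxy group, attached through its oxygen. The remaining two ring atoms, C2 and C5, are adjacent carbonyl carbons: C2 is double-bonded to O9 and forms an amide unit with N4, while C5 is a ketone carbon between C2 and C7. The reaction is `C[C:3]1=[C:7](Oc2ccccc2)[C:5](=O)[C:2](=[O:9])[N:4]1C>>C/[C:3]([C:7](Oc1ccccc1)=[C:5]=O)=[N:4]\C.[C-:2]#[O+:9]`. As drawn, from left to right, this step is a loss of carbon monoxide from a pyrrole-2,3-dione to an imidoylketene.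

Two bonds break, and both are ring bonds at C2: N4-C2 and C2-C5. No bond forms between atoms that were unbonded in the reactant; each remaining change is in the order of a bond already present. C2 then has O9 as its sole neighbour. The C2-O9 double bond rises to a triple bond, and the small product is drawn with a formal negative charge on C2 and a formal positive charge on O9. The ring is open in the other product, a chain of N4, C3, C7 and C5. Within this chain, N4-C3 rises to a double bond, which gives an imine nitrogen bearing its methyl group. C5-C7 rises to a double bond, and C5 now has double bonds to both C7 and its oxygen, the ketene unit. C7-C3 drops to a single bond, and C7 still bears the phenoxy group.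

In this class one molecule passes through the saddle point; level, geometries and harmonic frequencies: B3LYP-D3(BJ)/def2-SVP; an ideal gas, 298.15 K, 1 atm; barriers count from the reactant at its lowest located minimum. Added here are the changes in zero-point energy and thermal enthalpy and the entropy term, which is minus the temperature times the change in entropy. The barrier goes from 50.4 kcal/mol in electronic energy to 45.0 kcal/mol in free energy: by -5.4 kcal/mol. The entropy term alone comes to -2.7 kcal/mol: a single molecule keeps its translation and nearly all its rotation on the way to the saddle point. Over 176 counted reactions of the class: a median of -4.8 kcal/mol, -5.5 kcal/mol to -4.2 kcal/mol for four in five; here it lies inside that range. What to try on a further reaction of the class: take off 4.8 kcal/mol, allow a margin of 0.7 kcal/mol; at least four cases in five stayed inside that. Here: 50.4 kcal/mol less 4.8 kcal/mol leaves 45.6 kcal/mol, against 45.0 kcal/mol computed: 0.6 kcal/mol apart, inside the margin.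

How often such an estimate holds was counted on some computed cases of the class; for further cases it may hold less often.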